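Question: for the step `F[C:6]([CH:5]=[CH2:7])=[CH2:8].C[C:2](C)=[CH:1]C(=O)C(F)(F)F>>C[C:2]1(C)[CH2:7][CH:5]=[C:6](F)[CH2:8][C@@H:1]1C(=O)C(F)(F)F`, how high is the barrier, and how far does that number differ from one level of theory to another?

Two bonds have to be made: C7-C2 forms and C8-C1 forms. C7 and C8 are the two methylene ends of the fluorinated molecule, and C2 and C1 are the two carbons of the double bond in the other molecule. What gives way are double bonds: C2-C1 drops to a single bond, C7-C5 drops to a single bond and C6-C8 drops to a single bond, while C5-C6 rises to a double bond. C2 keeps its two methyl groups, C1 keeps its trifluoroacetyl group and C6 keeps its fluorine. C7 is joined to C2 and C8 to C1, so the product holds a six-membered ring.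

The step drawn here, read from left to right, is a Diels-Alder reaction.

The saddle point and the minima on both sides were optimised at B3LYP-D3(BJ)/def2-SVP. At that saddle point the reacting atoms form a ring of six atoms, and the transition state is exo, with the trifluoroacetyl group as reference group, and s-cis. Every other level is a single point on those geometries. So, how high is the barrier at each level, what is the reaction energy at each, and what separates each level from the level of the geometry?

Unless something else is named, an energy here is an electronic energy at B3LYP-D3(BJ)/def2-SVP in the gas phase and a barrier is counted from the separated molecules. On the optimised geometries, the calculation gives a barrier of 15.8 kcal/mol at B3LYP-D3(BJ)/def2-SVP in the gas phase, in electronic energy, above the separated molecules. With the dispersion term removed, the same geometries yield a barrier of 27.2 kcal/mol at B3LYP/def2-SVP//B3LYP-D3(BJ)/def2-SVP in the gas phase, in electronic energy, above the separated molecules. The other basis set, with the dispersion term kept, brings a barrier of 20.1 kcal/mol at B3LYP-D3(BJ)/def2-TZVP//B3LYP-D3(BJ)/def2-SVP in the gas phase, in electronic energy, above the separated molecules. The last level changes functional and basis set at once and, on the same geometries, comes to a barrier of 18.0 kcal/mol at M06-2X/6-31G(d)//B3LYP-D3(BJ)/def2-SVP in the gas phase, in electronic energy, above the separated molecules.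

Now the reaction energies, in the same order. For the whole step, the calculation finds a -39.2 kcal/mol reaction energy at B3LYP-D3(BJ)/def2-SVP in the gas phase, in electronic energy, between the separate, relaxed molecules of the two sides. With the dispersion term removed, the same geometries yield a -28.3 kcal/mol reaction energy at B3LYP/def2-SVP//B3LYP-D3(BJ)/def2-SVP in the gas phase, in electronic energy, between the separate, relaxed molecules of the two sides. The other basis set brings a -30.7 kcal/mol reaction energy at B3LYP-D3(BJ)/def2-TZVP//B3LYP-D3(BJ)/def2-SVP in the gas phase, in electronic energy, between the separate, relaxed molecules of the two sides, and the last level brings a -46.1 kcal/mol reaction energy at M06-2X/6-31G(d)//B3LYP-D3(BJ)/def2-SVP in the gas phase, in electronic energy, between the separate, relaxed molecules of the two sides.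

What remains is the size of each shift in the barrier, taken against the level of the geometry. At B3LYP-D3(BJ)/def2-SVP, in electronic energy, the D3(BJ) dispersion term lowers the barrier, counted from the separated molecules, by 11.4 kcal/mol. For the basis set, in electronic energy in the gas phase, the change from B3LYP-D3(BJ)/def2-SVP to B3LYP-D3(BJ)/def2-TZVP//B3LYP-D3(BJ)/def2-SVP raises the barrier, counted from the separated molecules, by 4.3 kcal/mol. For the last level, in electronic energy in the gas phase, the change from B3LYP-D3(BJ)/def2-SVP to M06-2X/6-31G(d)//B3LYP-D3(BJ)/def2-SVP raises the barrier, counted from the separated molecules, by 2.2 kcal/mol. Outside that comparison, ωB97M-V/def2-TZVP, which benchmarks usually find more accurate, gives this step a barrier of 22.9 kcal/mol and a reaction energy of -41.4 kcal/mol on the same geometries.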